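`CO[C:2]([O:1][C@@H:9](C1CC1)[CH:6]=[CH2:3])=[CH2:7]>>CO[C:2](=[O:1])[CH2:7][CH2:3]/[CH:6]=[CH:9]\C1CC1`

`CO[C:2]([O:1][C@@H:9](C(F)F)[CH:6]=[CH2:3])=[CH2:7]>>CO[C:2](=[O:1])[CH2:7][CH2:3]/[CH:6]=[CH:9]\C(F)F`

As drawn, from left to right, either reaction is a Claisen-type [3,3]-sigmatropic rearrangement of an allyl vinyl or allyl aryl ether, sulfide or amine.

The cyclopropyl member and the difluoromethyl member are built on the same frame, a chain of six atoms: C7, C2, O1, C9, C6 and C3. C7 is a methylene end, doubly bonded to C2. C2 also carries a methoxy group and O1, and O1 joins C2 to C9. C9 carries a hydrogen and is bonded to C6, which is doubly bonded to the methylene end C3. In both members a new bond forms between C7 and C3, and O1-C9 breaks. In the same step C2-O1 rises to a double bond, C7-C2 drops to a single bond, C9-C6 rises to a double bond and C6-C3 drops to a single bond. The one group that is changed stands on C9, the reacting carbon at which O1-C9 breaks. In the cyclopropyl member it is a ring of three carbon atoms; in the difluoromethyl member it is a carbon bearing two fluorine atoms and one hydrogen. Each product is a methyl ester with O1 as its carbonyl oxygen on C2. C7 and C3 link C2 to C6, and the C9-C6 double bond is drawn cis, with C3 and the changed group on the same side.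

The two barriers have one kind of zero: the reactant at its lowest located minimum; the barriers are told in electronic energy, all of them at B3LYP-D3(BJ)/def2-SVP; each structure is the one optimised in the gas phase, and the solvent model is laid on it by a single point; at 1.0 kcal/mol or less a gap counts as too close to call. In the gas phase the calculation gives 21.4 kcal/mol for the cyclopropyl member and 21.5 kcal/mol for the difluoromethyl member; with 0.1 kcal/mol between the two, the barriers are too close to call. The cyclopropyl member comes to a barrier of 19.5 kcal/mol in a conductor-like polarizable continuum model of acetonitrile, the difluoromethyl member to one of 21.5 kcal/mol, a gap of 2.0 kcal/mol with the cyclopropyl member as the lower. Set against the gas phase, the conductor-like model of acetonitrile moves the cyclopropyl member's barrier by -1.9 kcal/mol and the difluoromethyl member's by 0.0 kcal/mol; the difluoromethyl member's barrier less the cyclopropyl member's makes a gap of +0.1 kcal/mol before the change and of +2.0 kcal/mol after, a move of 1.9 kcal/mol. Among 1,479 counted pairs that 1,517 reactions of the class form, 1.3 kcal/mol is the median size of a barrier's move and 0.4 kcal/mol that of a gap's; eight of ten gaps move by 1.0 kcal/mol or less; where the gap is called in the gas phase, in 855 pairs, the order holds in the conductor-like model of acetonitrile in 730, turns in 1 and is too close to call in 124; this pair is one of those counted. Turning to a further pair of the class, the gap in the gas phase carries over to the conductor-like model of acetonitrile as it is, within 1.0 kcal/mol in eight cases of ten; a single barrier is another matter: its median move, 1.3 kcal/mol, is at least twice the gap's, 0.4 kcal/mol; none of these numbers says how accurate the continuum model is. With 1.9 kcal/mol, the move of this pair's gap lies beyond the 1.0 kcal/mol that eight of ten keep; in the gas phase the two are too close to call; in the conductor-like model of acetonitrile the cyclopropyl member has the lower barrier.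

How often such an estimate holds was counted on some computed cases of the class; for further cases it may hold less often.

Each member's transition state is a boat; the chair paths are not compared here.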